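On the left side of `COC(OC)[CH-:6][S@+:5](C)[CH2:2][CH:1]=[CH2:8]>>COC(OC)[C@@H:6]([CH2:8][CH:1]=[CH2:2])[S:5]C`, the negatively charged carbon C6 carries a dimethoxymethyl group and is bonded to the positively charged sulfur S5. S5 also bears a methyl group and an allyl chain, attached through C2, with C1 and the unsubstituted alkene end C8 beyond it. As drawn, from left to right, this step is a [2,3]-sigmatropic rearrangement of an allylic sulfonium or ammonium ylide. C8-C6 forms, C2-S5 breaks, C1-C2 rises to a double bond and C8-C1 drops to a single bond.

The forecaster pictured the making and breaking of these bonds as synchronous, and it reasoned that this should keep the barrier down. It reasoned that the dimethoxymethyl group would withdraw only inductively and would give the carbanion no conjugation. The forecaster concluded that the ylide should be comparatively unstabilized and nucleophilic. The forecaster also assumed that the unsubstituted C8 would put no obstacle in the way of the attack. For the reaction energy, the forecaster expected the change from a charge-separated ylide to a neutral sulfide to govern the outcome. It reasoned that a strong new carbon-carbon bond should replace a weak carbon-sulfur bond of the sulfonium. It reasoned that the lack of solvent and the poorly delocalized carbanion should both add to the driving force.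

For the energies that follow, the level is ωB97M-V/def2-TZVP//B3LYP-D3(BJ)/def2-SVP in the gas phase and the energies are given in electronic energy, unless something else is named; a barrier is counted from the reactant at its lowest located minimum. The calculation gives an 11.5 kcal/mol barrier in electronic energy above the reactant at its lowest located minimum at ωB97M-V/def2-TZVP//B3LYP-D3(BJ)/def2-SVP in the gas phase. The blind forecast of 12.0 kcal/mol for the barrier in electronic energy above the reactant at its lowest located minimum at ωB97M-V/def2-TZVP//B3LYP-D3(BJ)/def2-SVP in the gas phase was 0.5 kcal/mol too high, which counts as a hit.

What does that barrier become as the kind of energy changes? Zero-point energy enters first, with a 10.9 kcal/mol barrier in electronic energy with zero-point energy above the reactant at its lowest located minimum at ωB97M-V/def2-TZVP//B3LYP-D3(BJ)/def2-SVP in the gas phase. The enthalpy of activation is the difference in enthalpy between the saddle point and the reactant. For this kind of energy the step has a 10.5 kcal/mol barrier in enthalpy above the reactant at its lowest located minimum at ωB97M-V/def2-TZVP//B3LYP-D3(BJ)/def2-SVP in the gas phase. The harmonic treatment of free energy yields an 11.4 kcal/mol barrier in free energy (harmonic, 1 atm) above the reactant at its lowest located minimum at ωB97M-V/def2-TZVP//B3LYP-D3(BJ)/def2-SVP in the gas phase. Handling the low modes after Grimme yields an 11.3 kcal/mol barrier in free energy (low modes after Grimme, 1 atm) above the reactant at its lowest located minimum at ωB97M-V/def2-TZVP//B3LYP-D3(BJ)/def2-SVP in the gas phase. The other standard state brings an 11.4 kcal/mol barrier in free energy (harmonic, 1 M) above the reactant at its lowest located minimum at ωB97M-V/def2-TZVP//B3LYP-D3(BJ)/def2-SVP in the gas phase. With the Grimme treatment, that standard state brings an 11.3 kcal/mol barrier in free energy (low modes after Grimme, 1 M) above the reactant at its lowest located minimum at ωB97M-V/def2-TZVP//B3LYP-D3(BJ)/def2-SVP in the gas phase.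

Next the geometries stay and the level changes. The barrier in electronic energy above the reactant at its lowest located minimum in the gas phase, always with the saddle point and the minima on both sides as optimised at B3LYP-D3(BJ)/def2-SVP, comes to 4.5 kcal/mol at B3LYP-D3(BJ)/def2-SVP, 8.1 kcal/mol at M06-2X/6-311+G(d,p), 8.3 kcal/mol at M06-2X/6-31G(d) and 11.5 kcal/mol at ωB97M-V/def2-TZVP. Taken one at a time, set against B3LYP-D3(BJ)/def2-SVP, M06-2X/6-311+G(d,p)//B3LYP-D3(BJ)/def2-SVP raises the barrier, counted from the reactant at its lowest located minimum, by 3.6 kcal/mol, both in electronic energy in the gas phase. Likewise, set against B3LYP-D3(BJ)/def2-SVP, M06-2X/6-31G(d)//B3LYP-D3(BJ)/def2-SVP raises the barrier, counted from the reactant at its lowest located minimum, by 3.8 kcal/mol, both in electronic energy in the gas phase.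

Continuum solvent comes last. Going from the gas phase to a conductor-like polarizable continuum model of acetonitrile at B3LYP-D3(BJ)/def2-SVP, in electronic energy, moves the barrier, counted from the reactant at its lowest located minimum, by 0.5 kcal/mol, which counts as about the same. In the second model, going from the gas phase to the SMD (solvation model based on density) continuum model of acetonitrile at B3LYP-D3(BJ)/def2-SVP, in electronic energy, moves the barrier, counted from the reactant at its lowest located minimum, by 0.2 kcal/mol, which counts as about the same. The remaining solvent comes next: going from the gas phase to a conductor-like polarizable continuum model of toluene at B3LYP-D3(BJ)/def2-SVP, in electronic energy, moves the barrier, counted from the reactant at its lowest located minimum, by 0.2 kcal/mol, which counts as about the same. Its second model completes the series: going from the gas phase to the SMD (solvation model based on density) continuum model of toluene at B3LYP-D3(BJ)/def2-SVP, in electronic energy, moves the barrier, counted from the reactant at its lowest located minimum, by 0.2 kcal/mol, which counts as about the same.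

Where does the step lead? The path ends on a -48.7 kcal/mol reaction energy in electronic energy between the minima at the two ends of the path at B3LYP-D3(BJ)/def2-SVP in the gas phase. The step closes with a -47.2 kcal/mol reaction energy in electronic energy between the minima at the two ends of the path at ωB97M-V/def2-TZVP//B3LYP-D3(BJ)/def2-SVP in the gas phase. Counted apart, the two sides show a -49.1 kcal/mol reaction energy in electronic energy between the separate, relaxed molecules of the two sides at ωB97M-V/def2-TZVP//B3LYP-D3(BJ)/def2-SVP in the gas phase. The blind forecast of -50.0 kcal/mol for the reaction energy in electronic energy between the separate, relaxed molecules of the two sides at ωB97M-V/def2-TZVP//B3LYP-D3(BJ)/def2-SVP in the gas phase was 0.9 kcal/mol too low, which counts as a hit.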